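The bonds to be made and broken go by the atom labels in `CC(=O)[N-:4][N+:3](C)=[CH2:7].c1csc([C:6]#[CH:9])c1>>CC(=O)[N:4]1[N:3](C)[CH2:7][CH:9]=[C:6]1c1cccs1`. The step drawn here, read from left to right, is a 1,3-dipolar cycloaddition of an azomethine imine to an alkyne. Two bonds form, C7-C9 and N4-C6. The azomethine imine carries its formal charges on two neighbouring nitrogens. N4 holds the negative charge and bears an acetyl group. N3 holds the positive charge, bears a methyl group and is double-bonded to C7, a methylene end with two hydrogens. The alkyne is terminal: C9 carries one hydrogen, and C6 carries a thiophene ring, joined through the ring carbon next to sulfur. Nothing is broken outright: C7-N3 drops to a single bond, and C9-C6 goes from a triple bond to a double bond. The product holds a new ring of five atoms, made up of both nitrogens and three carbons. In that ring, N4 has the acetyl group and C6 as neighbours, C6 keeps its thiophene ring on the alkene, and C7 is a methylene between N3 and C9.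

Barriers from the separated molecules, in electronic energy, in the gas phase, on geometries optimised at B3LYP-D3(BJ)/def2-SVP. 5.5 kcal/mol at B3LYP-D3(BJ)/def2-SVP, 9.0 kcal/mol at B3LYP-D3(BJ)/def2-TZVP: this step's barrier moves by +3.5 kcal/mol between the two. Eight of ten of the 54 steps of its class computed alike show a move between +2.9 kcal/mol and +4.3 kcal/mol, with a median of +3.3 kcal/mol: this step lies inside that span. The barrier at B3LYP-D3(BJ)/def2-TZVP of a next step computed alike is estimated by its barrier at B3LYP-D3(BJ)/def2-SVP with the class's median added, give or take 1.0 kcal/mol: the sum lay that near in eight of ten or more of the steps counted. Left as it stands, this step's 5.5 kcal/mol at B3LYP-D3(BJ)/def2-SVP lies 3.5 kcal/mol from its barrier at B3LYP-D3(BJ)/def2-TZVP; with the median added the sum reads 8.8 kcal/mol and misses by 0.2 kcal/mol: within the allowance. The 54 steps counted include this step.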